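Looking at `FC(F)(F)c1cccc(/[CH:5]=[CH:6]\[O:9][CH2:3][CH:4]=[CH2:7])c1`, the forecaster thought at once of an allyl vinyl ether shifting its allyl group from oxygen to carbon in one motion. The structures say what has to happen. O9 is tied to the methylene carbon C3, and that link, O9-C3, breaks. The far end of the allyl group, C7, meets the carbon that carries the aryl ring, and C5-C7 forms. What is left is the aldehyde `FC(F)(F)c1cccc([C@@H:5]([CH2:7][CH:4]=[CH2:3])[CH:6]=[O:9])c1`, with the allyl group now on C5. The ring with the trifluoromethyl group stays untouched on C5 throughout. At the saddle point the reacting atoms make a ring of six atoms, and its shape is a boat.

The forecaster reasoned that no charges or radicals would appear, so the barrier should depend on the cyclic array and on what the substituents give up on the way. It expected the aryl ring on C5 to be conjugated with the enol ether in the starting material, and it expected part of that conjugation to be given up as C5 takes on its new bond. The forecaster argued that this should push the barrier up. The trifluoromethyl group was thought to soften that penalty only slightly. The forecaster judged that the boat would cost extra compared with a chair, through eclipsing of the two fragments and through a repulsion between C6 and C4. On geometry, the forecaster pictured a stretched carbon-oxygen bond and a carbon-carbon contact that would still be long. It reasoned that the aryl ring on C5 would delay the bonding there. The forecaster concluded that making and breaking would stand about midway, so the transition state should be central.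

Now to the optimised saddle point, which has a single imaginary frequency of 320i cm-1. I start with the new carbon-carbon contact. The calculation finds C5-C7 measuring 2.56 Å at the transition state, against C5-C7 measuring 1.56 Å at the product end of the path. For this distance, the blind forecast of 2.30 Å for C5-C7 at the transition state is 0.26 Å shorter than the calculated value. The ether bond comes next: the structure has O9-C3 measuring 2.11 Å, set beside O9-C3 measuring 1.43 Å at the reactant end of the path. The blind forecast of 1.98 Å for O9-C3 at the transition state is 0.13 Å shorter than the calculated value and counts as a hit.

How far has each bond come? A word on conventions is needed here: the bond orders are of Wiberg's kind, in the IAO basis and the charges are IAO charges, at B3LYP-D3(BJ)/def2-SVP. By that count the saddle point shows C5-C7 with a bond order of 0.24 at the transition state and O9-C3 with a bond order of 0.30. In terms of progress, C5-C7 has made 25% of its change in bond order, while O9-C3 has made 68% of its change in bond order. At the transition state, O9-C3 is further along than C5-C7. The oxygen carries part of that change, going from O9 with a charge of -0.33 e at the reactant end of the path to O9 with a charge of -0.44 e at the transition state. On average the two forming and breaking bonds stand at 46% of their change in bond order. On where the saddle point sits along the path, the blind forecast that the transition state would be central holds: this is a central transition state.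

That leaves the energies, and for them the level is B3LYP-D3(BJ)/def2-TZVP//B3LYP-D3(BJ)/def2-SVP in the gas phase and the energies are given in electronic energy, unless something else is named; a barrier is counted from the reactant at its lowest located minimum. The rearrangement to the aldehyde comes with a -12.4 kcal/mol reaction energy in electronic energy between the separate, relaxed molecules of the two sides at B3LYP-D3(BJ)/def2-TZVP//B3LYP-D3(BJ)/def2-SVP in the gas phase. The climb to the boat comes out as a barrier of 27.9 kcal/mol in electronic energy above the reactant at its lowest located minimum at B3LYP-D3(BJ)/def2-TZVP//B3LYP-D3(BJ)/def2-SVP in the gas phase. Against that number, the blind forecast of 32.0 kcal/mol for the barrier in electronic energy above the reactant at its lowest located minimum at B3LYP-D3(BJ)/def2-TZVP//B3LYP-D3(BJ)/def2-SVP in the gas phase lies 4.1 kcal/mol over the calculated value. With the geometries unchanged, a better level, ωB97M-V/def2-TZVP, gives this step a barrier of 36.5 kcal/mol.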